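Which groups sit on or next to the reacting atoms of `CC(=O)[N-:8]/[N+:4](C)=[N:2]/C.COC(=O)C[C:5]#[CH:6]>>COC(=O)C[C:5]1=[CH:6][N:8](C(C)=O)[N:4](C)[N:2]1C`? The step drawn here, read from left to right, is a 1,3-dipolar cycloaddition of an azimine to an alkyne.

What does the azimine carry? In `CC(=O)[N-:8]/[N+:4](C)=[N:2]/C` a chain of three nitrogens runs from N8 through N4 to N2. N8 bears an acetyl group and the formal negative charge. N4, the middle atom, bears a methyl group and the formal positive charge, and a double bond joins it to N2. N2 bears a methyl group.

What does the alkyne carry? In `COC(=O)C[C:5]#[CH:6]` the triple bond lies between C5 and C6. C6 is the terminal carbon and bears one hydrogen. C5 bears a methylene group, and that methylene group carries the methyl ester group.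

What stands on the product side? The product `COC(=O)C[C:5]1=[CH:6][N:8](C(C)=O)[N:4](C)[N:2]1C` is one molecule with no formal charges, and it holds a five-membered ring of three nitrogens and two carbons. In that ring N2 and N4 are neighbours, each with its methyl group, and N8 with its acetyl group stands between N4 and C6.

Which bonds are new? N2-C5 forms, joining the methyl-bearing end of the azimine to the carbon with the methylene group. N8-C6 forms, joining the acetyl-bearing end to the carbon with the hydrogen.

Which bonds are gone? No link between two atoms is gone outright. N2-N4 drops to a single bond. C5-C6, a triple bond in the alkyne, is a double bond in the ring.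

Both levels are run on one set of geometries, from B3LYP-D3(BJ)/def2-SVP; by reaction energy is meant the difference between the separate, relaxed molecules of the two sides; the comparison is of electronic energies in the gas phase.

For this step the calculation gives a reaction energy of -69.0 kcal/mol at B3LYP-D3(BJ)/def2-SVP and of -58.8 kcal/mol at B3LYP-D3(BJ)/def2-TZVP: the reaction energy shifts by +10.2 kcal/mol.

For this class (413 counted steps), the shift has its median at +9.5 kcal/mol; +7.8 kcal/mol to +11.4 kcal/mol holds eight of ten; among those counted, this step lies inside that span.

With a further step of this class in hand, the reaction energy at B3LYP-D3(BJ)/def2-TZVP is estimated as the one at B3LYP-D3(BJ)/def2-SVP plus 9.5 kcal/mol, allowing 1.9 kcal/mol (how far that span reaches from its median); the margin is on the shift between the two levels alone, not on how accurate either level is.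

Applied to this step, the rule turns -69.0 kcal/mol into -59.5 kcal/mol (plus 9.5 kcal/mol); the value computed at B3LYP-D3(BJ)/def2-TZVP is -58.8 kcal/mol, a gap of 0.7 kcal/mol, inside the margin.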